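Look at the drawing and read the groups off it: `COC(=O)[C:9]#[N+:1][N-:6]C.CC(C)(C)[C:4]#[CH:2]>>COC(=O)[c:9]1[n:1][n:6](C)[c:4](C(C)(C)C)[cH:2]1`. An ester group sits on C9, a methyl group sits on N6, and N1 stands between those two atoms. N1 bears the formal positive charge and N6 the formal negative one. On the alkyne, C4 carries a tert-butyl group and C2 carries a hydrogen.

The step drawn here, read from left to right, is a 1,3-dipolar cycloaddition of a nitrile imine to an alkyne.

Which bonds must form? C9-C2 forms and N6-C4 forms, so the product closes a ring of five atoms: C9, N1, N6, C4 and C2.

What would you expect from these structures alone? The forecaster judged the dipole to be a reactive species, high in energy. It reasoned that this would keep the intrinsic barrier low. The tert-butyl group on C4 would end up next to the methyl group on N6, and that contact should raise the barrier above that of a small alkyne. For the overall change, the forecaster reasoned that the step would trade two pi bonds for two sigma bonds. A new aromatic ring should add its own stabilisation on top of that gain. The neighbouring methyl and tert-butyl groups should trim that gain.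

So how high is the climb? Fix the convention: unless something else is named, barriers are counted from the separated molecules and given in electronic energy, in the gas phase, at ωB97M-V/def2-TZVP//B3LYP-D3(BJ)/def2-SVP. The calculation finds a barrier of 8.3 kcal/mol at ωB97M-V/def2-TZVP//B3LYP-D3(BJ)/def2-SVP in the gas phase, in electronic energy, above the separated molecules. The blind forecast of 12.0 kcal/mol for the barrier in electronic energy above the separated molecules at ωB97M-V/def2-TZVP//B3LYP-D3(BJ)/def2-SVP in the gas phase turned out 3.7 kcal/mol too high.

Where does a count like that begin? A second zero brings a barrier of 12.0 kcal/mol at ωB97M-V/def2-TZVP//B3LYP-D3(BJ)/def2-SVP in the gas phase, in electronic energy, above the complex of the two partners. How far apart do the two zeros lie? Counted from the complex of the two partners the barrier in electronic energy at B3LYP-D3(BJ)/def2-SVP in the gas phase is 6.5 kcal/mol higher than counted from the separated molecules. The depth of the complex is no sharp number here: in a double-zeta basis close partners borrow each other's basis functions, and that lowers both the complex and the transition state by a few kcal/mol against the separated molecules.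

Now keep the structures fixed and change only the level. One set of structures, the saddle point and the minima on both sides as optimised at B3LYP-D3(BJ)/def2-SVP, gives a barrier in electronic energy above the separated molecules in the gas phase of 2.4 kcal/mol at B3LYP-D3(BJ)/def2-SVP, 7.8 kcal/mol at M06-2X/6-311+G(d,p), 9.7 kcal/mol at M06-2X/def2-TZVP, 5.8 kcal/mol at PBE0-D3(BJ)/def2-TZVP and 8.3 kcal/mol at ωB97M-V/def2-TZVP.

What does each change come to, taken on its own? With B3LYP-D3(BJ)/def2-SVP as the reference, M06-2X/6-311+G(d,p)//B3LYP-D3(BJ)/def2-SVP gives a barrier, counted from the separated molecules, that is 5.4 kcal/mol higher, in electronic energy in the gas phase. Next, with B3LYP-D3(BJ)/def2-SVP as the reference, M06-2X/def2-TZVP//B3LYP-D3(BJ)/def2-SVP gives a barrier, counted from the separated molecules, that is 7.3 kcal/mol higher, in electronic energy in the gas phase. And for the third, with B3LYP-D3(BJ)/def2-SVP as the reference, PBE0-D3(BJ)/def2-TZVP//B3LYP-D3(BJ)/def2-SVP gives a barrier, counted from the separated molecules, that is 3.4 kcal/mol higher, in electronic energy in the gas phase.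

Finally, surround the molecules with a continuum, using two models and two media. At B3LYP-D3(BJ)/def2-SVP, in electronic energy, a conductor-like polarizable continuum model of acetonitrile in place of the gas phase raises the barrier, counted from the separated molecules, by 2.5 kcal/mol, and at B3LYP-D3(BJ)/def2-SVP, in electronic energy, the SMD (solvation model based on density) continuum model of acetonitrile in place of the gas phase raises the barrier, counted from the separated molecules, by 2.5 kcal/mol. At B3LYP-D3(BJ)/def2-SVP, in electronic energy, a conductor-like polarizable continuum model of toluene in place of the gas phase raises the barrier, counted from the separated molecules, by 1.5 kcal/mol, and at B3LYP-D3(BJ)/def2-SVP, in electronic energy, the SMD (solvation model based on density) continuum model of toluene in place of the gas phase raises the barrier, counted from the separated molecules, by 1.5 kcal/mol.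

Where does the step lead you? The calculation reports a -113.5 kcal/mol reaction energy at ωB97M-V/def2-TZVP//B3LYP-D3(BJ)/def2-SVP in the gas phase, in electronic energy, between the separate, relaxed molecules of the two sides. The blind forecast of -75.0 kcal/mol for the reaction energy in electronic energy between the separate, relaxed molecules of the two sides at ωB97M-V/def2-TZVP//B3LYP-D3(BJ)/def2-SVP in the gas phase turned out 38.5 kcal/mol too high. The path ends with a -109.1 kcal/mol reaction energy at ωB97M-V/def2-TZVP//B3LYP-D3(BJ)/def2-SVP in the gas phase, in electronic energy, between the minima at the two ends of the path. The geometry's own level has a -104.5 kcal/mol reaction energy at B3LYP-D3(BJ)/def2-SVP in the gas phase, in electronic energy, between the minima at the two ends of the path.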